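Student: When the carbonyl group of `NC=O` and the enehydrazine `C=C(C)NN` swap partners, in what order do the bonds change, and how high is the climb?

Tutor: Let us begin with what the drawings tell us. In `C=[C:6](C)[NH:5]N` the nitrogen N5 carries one hydrogen and an amino group, and it is bonded to C6. C6 in turn bears a methyl group and is the inner carbon of a terminal double bond. In `N[CH:9]=[O:8]` the carbon C9 carries a hydrogen and an amino group and is double-bonded to the oxygen O8. Now look at the product, `C=[C:6](C)[O:8][C@H:9](N)[NH:5]N`. There O8 bridges C6 and C9, and N5 sits on C9. So two bonds form, N5-C9 and C6-O8, while one bond, N5-C6, breaks. In the drawings C9-O8 drops to a single bond. The four atoms N5, C6, O8 and C9 make up the ring of four atoms at the transition state.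

What would one expect from the structures alone? A forecaster who saw no number reasoned that the lone pair on N5 should make it a nucleophile toward C9, so that the attack of N5 on C9 would be the opening event. It reasoned that C6 would become electrophilic only through that attack, and that O8 would then swing onto C6. The bond from N5 to C6 was expected to give way at the very end. The forecaster concluded that the transition state should lie toward the product side. It pictured a single transition state whose path would nevertheless run in two stages, addition and then oxygen transfer with loss of nitrogen from C6. The forecaster thought that a four-center exchange should be costly, and it guessed a barrier on that ground.

Now we walk along the computed path. Two conventions are needed: by bond order is meant the Wiberg bond order in the IAO basis, and what follows is electronic energy at B3LYP-D3(BJ)/def2-SVP in the gas phase wherever nothing else is named, with each barrier counted from the complex of the two partners.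

Look at where the four ring atoms stand at the reactant end: at 1% of the stretch of the path in which the bonds change the electronic energy at B3LYP-D3(BJ)/def2-SVP in the gas phase is 16.7 kcal/mol above the complex of the two partners, with N5-C9 at 2.31 Å (bond order 0.10), C6-O8 at 2.57 Å (0.00), N5-C6 at 1.40 Å (1.10).

The next place worth a look is the top of the path, with the same three bonds in view: at 61% of that stretch the energy is 68.3 kcal/mol, with N5-C9 at 1.54 Å (bond order 0.83), C6-O8 at 1.74 Å (0.53), N5-C6 at 1.68 Å (0.67).

Where is that top on the path? The transition state comes at 61% of the stretch of the path in which the bonds change. On its position, the blind forecast that the transition state would be late does not hold: judged by how far the bond changes have come, the transition state is central.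

Then your question about the sequence. The calculation finds that N5-C9 is half changed at 35% of the stretch of the path in which the bonds change, and that N5-C6 is half changed at 66% of that stretch. As to the two bonds at N5, the blind forecast that N5-C9 would change before N5-C6 along the path holds: along the path N5-C6 lags behind N5-C9. For the new bond to oxygen, along the path C6-O8 lags behind N5-C9. The blind forecast that the path would run in two stages does not hold: along the path the bonds change in one stage.

Finally the height. The path's own top corresponds to a barrier in electronic energy above the complex of the two partners at B3LYP-D3(BJ)/def2-SVP in the gas phase that comes to 68.3 kcal/mol. A single-point energy on the same geometries yields a barrier in electronic energy above the complex of the two partners at ωB97M-V/def2-TZVP//B3LYP-D3(BJ)/def2-SVP in the gas phase that comes to 64.4 kcal/mol. Regarding the height, the blind forecast of 45.0 kcal/mol for the barrier in electronic energy above the complex of the two partners at B3LYP-D3(BJ)/def2-SVP in the gas phase came out 23.3 kcal/mol too low.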